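`Cl[C:8]([CH:1]=[CH2:4])=[CH2:2].C[C:6](C)=[CH:5]C(=O)C(F)(F)F`

The first thought on seeing the structures would go to the two methyl groups on C6. The step as drawn is `Cl[C:8]([CH:1]=[CH2:4])=[CH2:2].C[C:6](C)=[CH:5]C(=O)C(F)(F)F>>C[C:6]1(C)[CH2:2][C:8](Cl)=[CH:1][CH2:4][C@@H:5]1C(=O)C(F)(F)F`. The step drawn here, read from left to right, is a Diels-Alder reaction. Partner A is `[CH2:4]=[CH:1][C:8](=[CH2:2])Cl`, which bears C1, C2, C4 and C8, and partner B is `C[C:6](C)=[CH:5]C(=O)C(F)(F)F`, which bears C5 and C6. C4-C5 and C2-C6 are the two bonds that form. C1-C8 rises to a double bond, while C4-C1, C8-C2 and C5-C6 each drop to a single bond. C8 carries the chlorine, and C2 and C4 are the two methylene ends of partner A. C5 carries one hydrogen and the trifluoroacetyl group, whereas C6 carries the two methyl groups and no hydrogen. In the product a six-membered ring holds the chlorine on C8, the two methyl groups on C6 and the trifluoroacetyl group on C5.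

The forecaster reasoned that C6 would normally form the shorter of the two new bonds. The forecaster argued that the methyl groups on C6 would resist the close approach of C2. The forecaster thought that C5 would be the open site, since it bears no methyl group. From this the forecaster expected the usual order to be inverted. The bond to C5 should be considerably more advanced, and C2-C6 should remain long and only loosely engaged. The forecaster expected the transition state to sit near the middle of the reaction coordinate, with one bond well formed and the other only beginning.

The forecaster thought that the trifluoroacetyl group would act as a very strong acceptor and would lower the barrier. The forecaster reasoned that the carbon with the two methyl groups would exact a penalty. The forecaster assumed that two molecules joining into one would lose translational and rotational entropy. The forecaster judged that the chlorine would slightly diminish the donor quality of partner A. The forecaster concluded that these costs would offset the electronic activation.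

The path studied here is endo with respect to the trifluoroacetyl group and s-cis at the carbonyl group on C5, and the reacting atoms form a ring of six atoms at the transition state. For the height of the step, what follows is free energy (harmonic, 1 M) at PBE0-D3(BJ)/def2-TZVP on geometries from B3LYP-D3(BJ)/def2-SVP in the gas phase, with each barrier counted from the separated molecules, wherever nothing else is named. On the geometries optimised at B3LYP-D3(BJ)/def2-SVP, the saddle point's and those of the minima on both sides, the barrier in free energy (harmonic, 1 M) above the separated molecules in the gas phase comes to 27.4 kcal/mol at B3LYP-D3(BJ)/def2-SVP, 31.3 kcal/mol at M06-2X/6-311+G(d,p), 30.3 kcal/mol at M06-2X/6-31G(d), 34.5 kcal/mol at ωB97M-V/def2-TZVP and 29.5 kcal/mol at PBE0-D3(BJ)/def2-TZVP. The blind forecast of 31.0 kcal/mol for the barrier in free energy (harmonic, 1 M) above the separated molecules at PBE0-D3(BJ)/def2-TZVP//B3LYP-D3(BJ)/def2-SVP in the gas phase proved 1.5 kcal/mol too high, which counts as a hit.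

Split by partner, the electronic distortion energy of partner A at B3LYP-D3(BJ)/def2-SVP in the gas phase, 20.0 kcal/mol, is larger than that of partner B, 16.1 kcal/mol. Against this cost stands an electronic interaction energy of -23.7 kcal/mol between the two distorted partners at the transition state at B3LYP-D3(BJ)/def2-SVP in the gas phase. The whole step ends with a reaction energy of -24.7 kcal/mol at PBE0-D3(BJ)/def2-TZVP//B3LYP-D3(BJ)/def2-SVP in the gas phase, in free energy (harmonic, 1 M), between the separate, relaxed molecules of the two sides. Turning to a continuum around the molecules, the barrier, counted from the separated molecules, moves by 0.9 kcal/mol on the way from the gas phase into the SMD (solvation model based on density) continuum model of acetonitrile, at B3LYP-D3(BJ)/def2-SVP, in electronic energy: the two values count as about the same.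

Geometry comes next. The optimised saddle point has a C4-C5 distance of 2.54 Å at the transition state. The forecast of 2.12 Å for C4-C5 proved 0.42 Å too short. The other forming bond stands at a C2-C6 distance of 2.04 Å. The forecast of 2.55 Å for C2-C6 proved 0.51 Å too long. The closed ring has a C4-C5 distance of 1.55 Å at the product end of the path and a C2-C6 distance of 1.56 Å. Between the two ends, the path has a single stage.

For how far each bond has come, bond orders are Wiberg bond orders in the IAO basis and charges are IAO charges, at B3LYP-D3(BJ)/def2-SVP. Charge passes between the molecules: partner A has given up 0.14 e of charge at the transition state, and partner B has taken up 0.14 e of charge at the transition state. Within partner A the calculation shows a bond order of 1.34 for C1-C8 at the transition state, a bond order of 1.56 for C4-C1 and a bond order of 1.39 for C8-C2. Partner B shows a bond order of 1.32 for C5-C6. The two forming bonds carry a bond order of 0.23 for C4-C5 and a bond order of 0.48 for C2-C6. C4-C5 stands at 24% of its change in bond order, and C2-C6 stands at 50% of its change in bond order. On average the two forming bonds stand at 37% of their change in bond order. The blind forecast that the transition state would be central does not hold: the saddle point is early.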